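`[CH:1]#[N+:9][CH2-:6].CO/[CH:4]=[CH:7]/C>>CO[C@H:4]1[CH:1]=[N:9][CH2:6][C@@H:7]1C`

`[CH:1]#[N+:9][CH2-:6].C/[CH:4]=[CH:7]/C>>C[C@@H:4]1[CH:1]=[N:9][CH2:6][C@H:7]1C`

Read from left to right, both reactions drawn here are of one class: each is a 1,3-dipolar cycloaddition of a nitrile ylide to an alkene.

The two reactions differ in one group, the one on C4: the methoxy member has a methoxy group there, and the methyl member has a methyl group. C4 is an alkene carbon and the group is bonded directly to it, on an atom that gains a bond. The other alkene carbon, C7, carries a methyl group in both members. The nitrile ylide is also the same in both: C1, bearing one hydrogen, is triple-bonded to N9, which has the formal positive charge, and N9 is bonded to the methylene carbon C6, which has the formal negative charge. In each reaction, C1-C4 forms, C6-C7 forms and C4-C7 drops to a single bond; no bond breaks outright. Each product is a five-membered ring of four carbons and one nitrogen, with one carbon-nitrogen double bond. In this ring, C4 bears the varied group and its neighbour C7 bears the methyl group.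

The geometries come from B3LYP-D3(BJ)/def2-SVP for both levels; the numbers compared are electronic energies in the gas phase; the zero of both barriers is the separated molecules; gaps of 1.0 kcal/mol or less are left uncalled. At M06-2X/def2-TZVP one finds a barrier of 13.1 kcal/mol for the methoxy member and of 10.8 kcal/mol for the methyl member, a gap of 2.3 kcal/mol with the methyl member as the lower. The methoxy member's barrier stands at 12.8 kcal/mol and the methyl member's at 10.5 kcal/mol at ωB97M-V/def2-TZVP: the two lie 2.3 kcal/mol apart, and the methyl member has the lower barrier. With the change of level the methoxy member's barrier moves by -0.3 kcal/mol and the methyl member's by -0.3 kcal/mol: taken as the methyl member's barrier less the methoxy member's, the gap is -2.3 kcal/mol before the change and after, no move to the tenth. With 72 pairs of 93 reactions of this class counted, the sizes of the moves have these medians: 0.3 kcal/mol for a barrier, 0.2 kcal/mol for a gap; for eight of ten gaps the move is 0.4 kcal/mol or less; counted over the 62 pairs whose gap is called at M06-2X/def2-TZVP: the same order at ωB97M-V/def2-TZVP in 59, the other order in none, too close to call in 3; the count holds this pair too. With a further pair of the class in view, the gap at M06-2X/def2-TZVP stands for the gap at ωB97M-V/def2-TZVP, give or take 0.4 kcal/mol in eight cases of ten; the barriers themselves move somewhat further: 0.3 kcal/mol in the median against 0.2 kcal/mol, less than twice as far; these numbers leave aside how near either level comes to the truth. With 0.0 kcal/mol, the move of this pair's gap lies within the 0.4 kcal/mol that eight of ten keep; the pair's order holds: the methyl member has the lower barrier at M06-2X/def2-TZVP and at ωB97M-V/def2-TZVP.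

How often such an estimate holds was counted on some computed cases of the class; for further cases it may hold less often.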